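`[CH2:5]=[O+:1][O-:2].CS(=O)(=O)[C:4](C)=[CH2:3]`

Notes to self, drawing first: C4 of the alkene carries a methyl group and the methylsulfonyl group, C3 beside it is an unsubstituted methylene end, and the dipole's carbon C5 is a methylene end as well: `[CH2:5]=[O+:1][O-:2].CS(=O)(=O)[C:4](C)=[CH2:3]>>CS(=O)(=O)[C@:4]1(C)[CH2:5][O:1][O:2][CH2:3]1`. The step drawn here, read from left to right, is a 1,3-dipolar cycloaddition of a carbonyl oxide to an alkene.

The dipole `[CH2:5]=[O+:1][O-:2]` is a chain of three atoms, C5, O1 and O2, with the formal plus charge on the middle atom O1 and the formal minus charge on the terminal atom O2. The second molecule, `CS(=O)(=O)[C:4](C)=[CH2:3]`, is the alkene, a sulfone with its double bond between C3 and C4. The product `CS(=O)(=O)[C@:4]1(C)[CH2:5][O:1][O:2][CH2:3]1` is one molecule without formal charges, and it holds a saturated five-membered ring with two adjacent oxygens. Two bonds are new on the product side, C5-C4 and O2-C3: the carbon end of the dipole bonds to the substituted alkene carbon, and the terminal oxygen bonds to the alkene's methylene end. The drawing shows no bond gone outright; what is lost is double-bond order in two places. C5-O1 drops to a single bond. C4-C3 drops to a single bond.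

Each reaction energy is the difference between the separate, relaxed molecules of the two sides: what the product side has, less what the reactant side has; throughout this class two molecules become one; the geometries, the harmonic frequencies and the energies all come from one level, B3LYP-D3(BJ)/def2-SVP in the gas phase; each species counts as an ideal gas at 1 atm, 298.15 K. For this step the calculation gives a reaction energy of -69.1 kcal/mol in electronic energy and of -51.1 kcal/mol in free energy: its correction is +18.0 kcal/mol. Two molecules end as one, so free motion has turned into vibration: the entropy term alone comes to +14.1 kcal/mol; the rest of the correction, +3.9 kcal/mol, is zero-point energy and thermal enthalpy. Over 22,021 computed steps of every class in which two molecules become one (up to 28 non-hydrogen atoms), the corrections have their median at +18.1 kcal/mol; +16.1 kcal/mol to +19.7 kcal/mol holds four in five; for a step whose class is not counted, that gives: electronic reaction energy plus 18.1 kcal/mol, margin 2.0 kcal/mol. The margin is too narrow for some kinds of joining, though, whose correction is only about 15 kcal/mol. Among 241 counted steps of this class the median correction is +17.9 kcal/mol; +17.2 kcal/mol to +18.6 kcal/mol holds four in five; the step told here stands inside that range. To estimate the reaction energy in free energy of a further step of this class, add 17.9 kcal/mol to its electronic reaction energy and allow 0.7 kcal/mol, that range's farthest reach from its median; both margins are on the correction between the two kinds of energy, neither on the level's own error. Here the rule by the count of molecules yields -51.0 kcal/mol and the calculation -51.1 kcal/mol: a gap of 0.1 kcal/mol, inside that rule's margin of 2.0 kcal/mol. By the class's median, -69.1 kcal/mol plus 17.9 kcal/mol, the estimate for this step is -51.2 kcal/mol: a gap of 0.1 kcal/mol to the computed -51.1 kcal/mol, inside the class's margin of 0.7 kcal/mol; of the two rules neither lands nearer.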